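`C/[N+:4]([O-:1])=[CH:9]/C1CC1.C[C:8]#[C:5]CC#N`

Two bonds have to be made here, C9-C5 and O1-C8, and you can read both off the reaction as drawn: `C/[N+:4]([O-:1])=[CH:9]/C1CC1.C[C:8]#[C:5]CC#N>>C[N:4]1[O:1][C:8](C)=[C:5](CC#N)[C@H:9]1C1CC1`. The step drawn here, read from left to right, is a 1,3-dipolar cycloaddition of a nitrone to an alkyne. Nothing in the drawing comes apart altogether: C9-N4 drops to a single bond, and C5-C8 goes from triple to double.

Now take the drawing apart with me. Look at the left-hand molecule, `C/[N+:4]([O-:1])=[CH:9]/C1CC1`. N4 carries a methyl group and a formal positive charge, O1 carries a formal negative charge, and C9 is double-bonded to N4 and carries a cyclopropyl ring and one hydrogen. Then the other molecule, `C[C:8]#[C:5]CC#N`. C5 and C8 are joined by a triple bond; C8 carries a methyl group, and C5 carries a methylene group that leads on to the cyano group.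

The product is `C[N:4]1[O:1][C:8](C)=[C:5](CC#N)[C@H:9]1C1CC1`. Count round its ring and you get five atoms. Walk round it with me: N4 is bonded to O1, O1 to C8, C8 to C5, C5 to C9, and C9 back to N4. The formal charges on N4 and O1 are gone. C9 now has four different neighbours, and the drawing marks it as a stereocentre. Notice what stays untouched: the cyclopropyl ring, the cyano group and both methyl groups appear on the right just as they do on the left.

Now for the path. From here on, energies are given in electronic energy at B3LYP-D3(BJ)/def2-SVP in the gas phase and a barrier is counted from the complex of the two partners, unless something else is named. By bond order is meant the Wiberg bond order in the IAO basis.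

Look at C9-C5 and O1-C8: 24% into the stretch of the path in which the bonds change, the electronic energy at B3LYP-D3(BJ)/def2-SVP in the gas phase stands at 16.4 kcal/mol above the complex of the two partners; C9-C5 is 2.45 Å long (bond order 0.14), O1-C8 is 2.26 Å long (0.16). Where does the transition state lie? The transition state comes at 41% of the stretch of the path in which the bonds change. How high is that saddle point? The calculation finds a barrier of 19.2 kcal/mol in electronic energy above the complex of the two partners at B3LYP-D3(BJ)/def2-SVP in the gas phase. Beside it stands a barrier of 20.8 kcal/mol in electronic energy above the complex of the two partners at ωB97M-V/def2-TZVP//B3LYP-D3(BJ)/def2-SVP in the gas phase. And how far have the two new bonds come at that saddle point? The two forming bonds have made 31% of their change in bond order at the transition state, on average: by that measure (under 40% early, over 60% late) it is early; where it lies on the way, in per cent of the stretch, is another measure. Along the path the bonds change in one stage.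

Look again at C9-C5 and O1-C8: 50% into the stretch of the path in which the bonds change, the electronic energy at B3LYP-D3(BJ)/def2-SVP in the gas phase stands at 18.0 kcal/mol above the complex of the two partners; C9-C5 is 2.12 Å long (bond order 0.44), O1-C8 is 1.99 Å long (0.43). Mind you, at 50% of that stretch the path is not yet at its end: the energy there lies 57.2 kcal/mol above the minimum at the product end of the path. For the step as a whole, the calculation gives a reaction energy of -39.2 kcal/mol in electronic energy between the minima at the two ends of the path at B3LYP-D3(BJ)/def2-SVP in the gas phase.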